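I begin at the reactant end of the path, with the two molecules as drawn. The whole step is `CC(C)C[CH:3]=[CH2:5].FC(F)(F)[C:8](=[O:4])[O:7][OH:1]>>CC(C)C[C@H:3]1[CH2:5][O:1]1.FC(F)(F)[C:8]([OH:4])=[O:7]`. The step drawn here, read from left to right, is an epoxidation of an alkene by a peracid (the Prilezhaev reaction).

I take the left side one molecule at a time. In the alkene, C3 and C5 share the double bond. C3 carries the branched alkyl chain, and C5 is the methylene end. In the peracid, C8 carries the trifluoromethyl group, a double bond to O4 and a single bond to O7. O7 is bonded to O1, and O1 carries H1.

Now the right side. One product holds a three-membered ring. Its oxygen is O1, and its carbons are C3 and C5. In the other product, the former H1 stands on O4, and C8 has a double bond to O7.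

I count the changes and commit to the list. C5-O1, C3-O1 and H1-O4 are new bonds. O1-H1 and O1-O7 break. That makes three bonds that form and two that break. C5-C3 drops to a single bond. C8-O4 drops to a single bond. O7-C8 rises to a double bond.

I fix my terms now. What follows is electronic energy at B3LYP-D3(BJ)/def2-SVP in the gas phase, with each barrier counted from the complex of the two partners, wherever nothing else is named. The bond orders are of Wiberg's kind, in the IAO basis.

Where does the transition state lie? The transition state comes at 30% of the stretch of the path in which the bonds change. What do the bonds around O1 look like at that point, and H1-O4 beside them? Once 30% of the stretch of the path in which the bonds change lies behind, the electronic energy at B3LYP-D3(BJ)/def2-SVP in the gas phase has come to 13.7 kcal/mol above the complex of the two partners; C5-O1 measures 2.07 Å (bond order 0.30), C3-O1 measures 2.24 Å (0.22), H1-O4 measures 1.75 Å (0.11), O1-H1 measures 1.00 Å (0.75), O1-O7 measures 1.80 Å (0.54).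

How high is the barrier? The climb comes out as a barrier of 13.7 kcal/mol at B3LYP-D3(BJ)/def2-SVP in the gas phase, in electronic energy, above the complex of the two partners. Beside it stands a barrier of 21.9 kcal/mol at ωB97M-V/def2-TZVP//B3LYP-D3(BJ)/def2-SVP in the gas phase, in electronic energy, above the complex of the two partners.

How far have the changing bonds come at the transition state? At the transition state the several forming and breaking bonds stand, on average, at 23% of their change in bond order; under 40% counts as early and over 60% as late, so it is early; the per cent of the stretch measures something else, the place on the way. Which has come further there, O1-O7 or O1-H1? At the transition state, O1-O7 is further along than O1-H1. And C5-O1 against H1-O4? At the transition state, C5-O1 is further along than H1-O4.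

Do the bonds change together or one after the other? Along the path O1-H1 lags behind O1-O7. I want the place of each bond on the way. O1 has two bonds to the carbons. C5-O1 reaches half of its change at 43% of the stretch of the path in which the bonds change, and C3-O1 reaches half of its change at 57% of that stretch. The link to the peracid is O1-O7. O1-O7 reaches half of its change at 34% of that stretch. H1 has two bonds to watch, O1-H1 and H1-O4. O1-H1 reaches half of its change at 89% of that stretch. Along the path H1-O4 and O1-H1 change together. The path has a single stage.

Next I look at O1-O7 and H1-O4 once again. Once 99% of the stretch of the path in which the bonds change lies behind, the electronic energy at B3LYP-D3(BJ)/def2-SVP in the gas phase has come to 35.6 kcal/mol below the complex of the two partners; C5-O1 measures 1.44 Å (bond order 0.92), C3-O1 measures 1.60 Å (0.82), H1-O4 measures 1.11 Å (0.62), O1-H1 measures 1.51 Å (0.22), O1-O7 measures 2.40 Å (0.01). The point at 99% of that stretch is not the path's end: its energy stands 23.6 kcal/mol above the minimum at the product end of the path. The calculation gives a reaction energy of -59.2 kcal/mol at B3LYP-D3(BJ)/def2-SVP in the gas phase, in electronic energy, between the minima at the two ends of the path.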